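`C=C[C:3]#[N+:9][O-:7].CC(C)N(C)[C:2]#[N:6]`

A vinyl group sits on C3, the carbon end of the nitrile oxide, and an amino nitrogen bearing one methyl and one isopropyl group sits on C2, the carbon of the nitrile. The reaction as drawn is `C=C[C:3]#[N+:9][O-:7].CC(C)N(C)[C:2]#[N:6]>>C=C[c:3]1[n:9][o:7][c:2](N(C)C(C)C)[n:6]1`. As drawn, from left to right, this step is a 1,3-dipolar cycloaddition of a nitrile oxide to a nitrile.

The dipole is `C=C[C:3]#[N+:9][O-:7]`, a chain of three atoms, C3, N9 and O7, in which C3 is triple-bonded to N9. N9 bears the formal positive charge, and O7, singly bonded to N9, bears the formal negative charge. C3 carries no hydrogen; its one substituent is the vinyl group, whose double bond stands outside the bonds that change. The partner is `CC(C)N(C)[C:2]#[N:6]`, in which C2 is triple-bonded to N6. N6 is a terminal atom with no substituent, and C2 bears the amino nitrogen as its one substituent. The methyl and isopropyl groups are attached to that nitrogen, one atom away from C2. Two bonds form: C3-N6 joins the carbon end of the dipole to the nitrile nitrogen, and O7-C2 joins the oxygen end to the nitrile carbon. At the saddle point the reacting atoms C3, N9, O7, C2 and N6 make up a ring of five atoms. The product, `C=C[c:3]1[n:9][o:7][c:2](N(C)C(C)C)[n:6]1`, holds a new five-membered ring closed by these two bonds, with C3-N9 and N6-C2 no longer drawn triple. There C3 bears the vinyl group, C2 bears the amino nitrogen with its methyl and isopropyl groups, and the formal charges on N9 and O7 are gone.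

Counted from the separated molecules: electronic energies, gas phase, geometries from B3LYP-D3(BJ)/def2-SVP throughout. At B3LYP-D3(BJ)/def2-SVP this step's barrier is 6.8 kcal/mol, at ωB97M-V/def2-TZVP 11.1 kcal/mol: a move by +4.3 kcal/mol. The 56 steps of its class computed alike show +3.8 kcal/mol in the median for that change, eight of ten between +3.1 kcal/mol and +4.5 kcal/mol: this step lies inside that span. For a next step of this class computed alike: add the class's median to the barrier at B3LYP-D3(BJ)/def2-SVP and allow for 0.7 kcal/mol: in eight of ten or more of these steps the sum lay that near the barrier at ωB97M-V/def2-TZVP. This step's own sum, 10.6 kcal/mol, misses its barrier at ωB97M-V/def2-TZVP by 0.5 kcal/mol: within the allowance; taken as it is, the barrier at B3LYP-D3(BJ)/def2-SVP misses that at ωB97M-V/def2-TZVP by 4.3 kcal/mol; this step is one of the 56 steps counted.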